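In `C[C:5]([O:7][C@@H:9](C(F)F)[CH:2]=[CH2:3])=[CH2:1]>>C[C:5](=[O:7])[CH2:1][CH2:3]/[CH:2]=[CH:9]/C(F)F`, C1-C3 has to form and O7-C9 has to break. The step drawn here, read from left to right, is a Claisen-type [3,3]-sigmatropic rearrangement of an allyl vinyl or allyl aryl ether, sulfide or amine.

What are you looking at on the left? An ether, with O7 as its central atom. On one side O7 is bonded to C5, a carbon that also carries a methyl group and a double bond to the methylene end C1. On the other side O7 is bonded to C9, a stereocentre that carries one hydrogen, a difluoromethyl group and C2. C2 bears one hydrogen, and its double bond runs to the methylene end C3. The chain from C1 to C3 therefore runs through C5, O7, C9 and C2. Where do the fluorine atoms sit? Both stand on the carbon attached to C9, outside the reacting atoms; the methyl group on C5 also lies outside them.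

What happens to the four other bonds of that chain? C5-O7 rises to a double bond, C9-C2 rises to a double bond, C1-C5 drops to a single bond and C2-C3 drops to a single bond. At the saddle point C1, C5, O7, C9, C2 and C3 form a ring of six atoms, a chair.

And what stands on the right? An open-chain ketone: the new C1-C3 bond links two methylene groups, which lie between the carbonyl carbon C5, with its methyl group, and C2. The new double bond between C9 and C2 is drawn trans, C9 bears one hydrogen and the difluoromethyl group, and the stereocentre at C9 is gone.

The geometries come from B3LYP-D3(BJ)/def2-SVP; the barriers, electronic energies in the gas phase, count from the reactant at its lowest located minimum. From M06-2X/def2-TZVP to ωB97M-V/def2-TZVP this step's barrier goes from 31.2 kcal/mol to 30.5 kcal/mol: by -0.7 kcal/mol. The 2,091 steps of its class computed alike show -1.1 kcal/mol in the median for that change, eight of ten between -1.6 kcal/mol and -0.2 kcal/mol: this step lies inside that span. The barrier at M06-2X/def2-TZVP with the class's median added came within 0.9 kcal/mol of the barrier at ωB97M-V/def2-TZVP in eight of ten or more of these steps: allow for as much on a next step of the class. For this step too the sum came within the allowance: 30.1 kcal/mol, 0.4 kcal/mol from its barrier at ωB97M-V/def2-TZVP.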